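`COC(=O)C1CCC[C:6](=[O+:2][O-:7])CCC1`

Two ring methylene groups sit next to C6, the carbon that carries the reacting oxygens, and the ester group stands on the ring carbon separated from C6 by three methylene groups on either side: `COC(=O)C1CCC[C:6](=[O+:2][O-:7])CCC1>>COC(=O)C1CCC[C:6]2(CCC1)[O:2][O:7]2`. As drawn, from left to right, this step is a closure of a carbonyl oxide to a dioxirane. The reactant is an eight-membered carbon ring with a methyl ester on one ring carbon. C6 bears no hydrogen, and its remaining bonds go to a chain of two oxygens. O2 is joined to C6 by a double bond and carries the formal positive charge. O7 is the terminal oxygen, joined to O2 by a single bond, and it carries the formal negative charge. In this step, C6-O7 forms between the carbon and the terminal oxygen, and C6-O2 drops to a single bond. The product has a new three-membered ring made of C6, O2 and O7, spiro-joined to the carbon ring at C6, and it has no formal charges. Gas phase, electronic energies, barriers from the reactant at its lowest located minimum; the geometries come from B3LYP-D3(BJ)/def2-SVP. +2.1 kcal/mol: by so much this step's barrier moves from B3LYP/def2-SVP, 19.1 kcal/mol, to B3LYP-D3(BJ)/def2-SVP, 21.2 kcal/mol. The class's own record, 32 steps computed alike: a median move of 0.0 kcal/mol, eight of ten from -0.9 kcal/mol to +0.3 kcal/mol: this step lies over the upper end of that span. The class's median move is small, 0.0 kcal/mol, so it is the allowance that counts; the B3LYP-D3(BJ)/def2-SVP barrier of a next step computed alike is estimated from its B3LYP/def2-SVP barrier by adding the class's median, and 0.9 kcal/mol is the allowance: eight of ten or more of the counted steps lay inside. This step's own barriers, 19.1 kcal/mol at B3LYP/def2-SVP and 21.2 kcal/mol at B3LYP-D3(BJ)/def2-SVP, differ by 2.1 kcal/mol; adding the median gives 19.1 kcal/mol and leaves 2.1 kcal/mol: outside the allowance. This step does not belong to the 32 steps counted.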